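In `[H]/N=[CH:2]/[O:6]/[CH:8]=[CH:7]\C>>[H]/N=[CH:2]/[CH:7](C)[CH:8]=[O:6]`, C2-C7 forms and C2-O6 breaks. A class here gathers steps in which the same bonds change; in this step a carbon-carbon bond forms, a carbon-oxygen bond breaks, a carbon-oxygen single bond becomes a double bond and a carbon-carbon double bond becomes a single bond; its fellow members are steps that start from one molecule, from a public data set, recomputed here. Membership goes by the changing bonds and by which of them share an atom, not by what else the molecule bears; the largest member has 10 non-hydrogen atoms. The reactant is an open chain of six non-hydrogen atoms, with no ring and no formal charge. At one end stands a nitrogen bearing one hydrogen, joined by a double bond to C2. C2 carries one hydrogen of its own and a single bond to O6, the oxygen that bridges C2 and C8. C8 carries one hydrogen and a double bond to C7. C7 carries one hydrogen and a methyl group, which ends the chain. The four reacting atoms are C2, O6, C8 and C7, and the nitrogen and the methyl group stand right beside them, on C2 and on C7. C2 trades its oxygen for a carbon. C8-O6 rises to a double bond and C8-C7 drops to a single bond. At the saddle point these atoms form a ring of four atoms. New in the product are the branch at C7, which now bears C2, C8, the methyl group and one hydrogen, and the aldehyde end at C8. Electronic energies in the gas phase, barriers from the minimum at the reactant end of the path; both levels on geometries from B3LYP-D3(BJ)/def2-SVP. This step's barrier is 72.6 kcal/mol at B3LYP/def2-SVP and 71.4 kcal/mol at B3LYP-D3(BJ)/def2-SVP: it moves by -1.2 kcal/mol. The 82 steps of its class computed alike show -0.6 kcal/mol in the median for that change, eight of ten between -1.8 kcal/mol and -0.1 kcal/mol: this step lies inside that span. The class's median move, -0.6 kcal/mol, is smaller than the allowance, so it is the allowance that counts; for a next step computed alike expect the barrier at B3LYP-D3(BJ)/def2-SVP within 1.2 kcal/mol of its barrier at B3LYP/def2-SVP plus the class's median: in the class itself that held for eight of ten or more of the steps. Left as it stands, this step's 72.6 kcal/mol at B3LYP/def2-SVP lies 1.2 kcal/mol from its barrier at B3LYP-D3(BJ)/def2-SVP; with the median added the sum reads 72.0 kcal/mol and misses by 0.6 kcal/mol: within the allowance. The 82 steps counted include this step.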